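`CC(C)(C)O[C:9](=[CH2:4])[CH2:5][Se@@:3](C)=[O:2]>>CC(C)(C)O[C:9]([CH2:4][O:2][Se:3]C)=[CH2:5]`

`CO[Si](OC)(OC)[C:9](=[CH2:4])[CH2:5][Se@@:3](C)=[O:2]>>CO[Si](OC)(OC)[C:9]([CH2:4][O:2][Se:3]C)=[CH2:5]`

Taken from left to right as drawn, each of the two reactions is a [2,3]-sigmatropic rearrangement of an allylic sulfoxide or selenoxide (the Mislow-Evans type).

Same in both the tert-butoxy member and the trimethoxysilyl member: a three-carbon chain C4, C9, C5, plus a selenium, Se3, that carries a methyl group and the oxygen O2. On the left-hand side of each reaction, C4 is a terminal methylene, C5 carries Se3, and Se3 is doubly bonded to O2. On the right-hand side of each, C5 is the terminal methylene, and C9 carries C4, then O2, then Se3 as a chain.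

Between the two sides, the C4-O2 bond forms and the C5-Se3 bond breaks. C9-C5 rises to a double bond, C4-C9 drops to a single bond, and Se3-O2 drops to a single bond.

The one group that is changed is the group on C9: tert-butoxy, joined through its oxygen, in the tert-butoxy member; trimethoxysilyl, joined through its silicon, in the trimethoxysilyl member. On both sides it stands directly on C9, an atom with two carbon-carbon bonds that change. C4 and C5, the carbons of the bonds that form and break, are next to C9.

Structures are not part of the comparison: reactants and products are those of B3LYP-D3(BJ)/def2-SVP, and so are the harmonic frequencies; reaction energies are ranked with their signs, the more negative being the lower, and not ranked at 1.0 kcal/mol or less apart; both reaction energies are defined alike: the difference between the reactant and the product, each at its lowest located minimum, with the left-hand side subtracted; only the kind of energy changes; level and medium stay B3LYP-D3(BJ)/def2-SVP and the gas phase; free energy is meant at 298.15 K, with each molecule as an ideal gas at 1 atm.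

The reaction energies in electronic energy are -16.8 kcal/mol (the tert-butoxy member) and -15.5 kcal/mol (the trimethoxysilyl member); the tert-butoxy member's reaction energy is the lower of the two, by 1.3 kcal/mol.

In free energy the tert-butoxy member shows a reaction energy of -16.3 kcal/mol, the trimethoxysilyl member one of -16.6 kcal/mol; neither is named as the lower, since 0.3 kcal/mol is too close to call.

The difference, the trimethoxysilyl member's reaction energy less the tert-butoxy member's, is itself a reaction energy: that of a formal exchange, the trimethoxysilyl member's reaction run forwards and the tert-butoxy member's run backwards.

On going from electronic energy to free energy the reaction energy of the tert-butoxy member shifts by +0.5 kcal/mol, the one of the trimethoxysilyl member by -1.1 kcal/mol: the difference goes from +1.3 kcal/mol to -0.3 kcal/mol, a change of 1.6 kcal/mol.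

For 66 counted pairs from 59 reactions of the class, a reaction energy shifts by 0.5 kcal/mol in the median, a difference by 0.5 kcal/mol (sizes only); eight in ten differences change by 0.9 kcal/mol at most; 39 pairs can be ranked in electronic energy, and in free energy the ranking is unchanged in 33, reversed in none and lost, as too close, in 6; the pairs counted for the class include this pair.

If a pair is a new one of this class, take the difference as it stands in electronic energy and use that value in free energy: eight pairs out of ten stay within 0.9 kcal/mol; of the 39 ranked pairs the ranking survives in 33; single reaction energies are shifted no more than differences in this class: 0.5 kcal/mol against 0.5 kcal/mol in the median; the counts compare one setting with the other and give no verdict on the harmonic treatment.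

The rule, applied to this pair, misses by 1.6 kcal/mol, outside the 0.9 kcal/mol allowed; the tert-butoxy member lies lower in electronic energy, while in free energy no lower member can be named.

How often such an estimate holds was counted on some computed cases of the class; for further cases it may hold less often.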